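`[F:9][C:7][F:6].CC(C)(C(=O)C(F)(F)F)[C:2]#[CH:4]`

Which bonds have to be made and which broken between C7, C4 and C2 in `[F:9][C:7][F:6].CC(C)(C(=O)C(F)(F)F)[C:2]#[CH:4]>>CC(C)(C(=O)C(F)(F)F)[C:2]1=[CH:4][C@@:7]1([F:9])[F:6]`?

The step drawn here, read from left to right, is an addition of a singlet carbene to an alkyne (a cyclopropene forms).

What are the two molecules? The carbene `[F:9][C:7][F:6]` is a single carbon, C7, bonded to two fluorine atoms, F9 and F6. The alkyne `[CH:4]#[C:2]C(C)(C)C(=O)C(F)(F)F` has its triple bond between C4 and C2. C4 is the terminal carbon and bears one hydrogen. C2 bears a quaternary carbon, which carries two methyl groups and a carbonyl group; the carbonyl carbon in turn carries a trifluoromethyl group.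

Which bonds change? C7-C4 forms and C7-C2 forms, so the one carbene carbon becomes bonded to both alkyne carbons. No bond breaks as drawn. C4-C2, triple in the alkyne, is a double bond in the product.

What is new in the product `CC(C)(C(=O)C(F)(F)F)[C:2]1=[CH:4][C:7]1([F:9])[F:6]`? A three-membered ring of C2, C4 and C7 is new. C7 is now a ring carbon bearing F9 and F6, C4 bears its hydrogen, and C2 bears the quaternary carbon.

In this class two molecules meet at the saddle point; its barriers here are measured from the separated molecules, at B3LYP-D3(BJ)/def2-SVP, gas phase, on that level's own geometries and harmonic frequencies.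

To the electronic barrier is added the change in zero-point energy, the energy that a molecule's vibrations keep even at absolute zero.

In electronic energy the barrier is 5.1 kcal/mol, with zero-point energy 5.9 kcal/mol: this step's correction comes to +0.8 kcal/mol.

94 of this class's steps give a median correction of +0.8 kcal/mol; their middle four fifths span +0.6 kcal/mol to +0.9 kcal/mol; the step told here lies inside that range.

With only the electronic barrier of a further step in hand: add 0.8 kcal/mol, keep 0.2 kcal/mol as margin; at least four of five counted steps lay inside.

On this step the rule predicts 5.9 kcal/mol, the calculation finds 5.9 kcal/mol, 0.0 kcal/mol away, inside the margin. With the geometries unchanged, a better level, ωB97M-V/def2-TZVP, gives this step an electronic barrier of 12.3 kcal/mol.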